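Which bonds break in `O=[C:4]1[CH2:5]/[C:7](=C\c2ncco2)[O:9]1>>O=[C:4]=[CH2:5].C(c1ncco1)=[C:7]=[O:9]`, and what stands at the labelled atoms? As drawn, from left to right, this step is a [2+2] cycloreversion of a 4-alkylidene beta-lactone to two ketenes. C5-C7 and C4-O9 are the bonds to break, and no bond forms between atoms that start apart. The reactant `O=[C:4]1[CH2:5]/[C:7](=C\c2ncco2)[O:9]1` holds a four-membered ring of C4, C5, C7 and O9. C4 is the carbonyl carbon of the lactone, bonded to the ring oxygen O9 and to the methylene carbon C5, which carries two hydrogens. C7 bears O9, C5 and an exocyclic double bond to a methine carbon, and that carbon carries an oxazole ring, attached through the ring carbon between nitrogen and oxygen. With C5-C7 broken, C5-C4 rises to a double bond, and `[CH2:5]=[C:4]=O`, the parent ketene, holds C4 and C5, with the carbonyl oxygen on C4. With C4-O9 broken, O9-C7 rises to a double bond, and `[O:9]=[C:7]=Cc1ncco1` is the ketene that holds C7 and O9, its methine carbon bearing the oxazole ring. The geometries are those optimised in the gas phase, and a solvent model enters by single-point energies on them; barriers are told in electronic energy, at B3LYP-D3(BJ)/def2-SVP; the zero of every barrier is the reactant at its lowest located minimum. In the gas phase this step's barrier is 38.4 kcal/mol; in a conductor-like polarizable continuum model of toluene it is 35.9 kcal/mol, and the shift is -2.5 kcal/mol. Looking at all 55 counted steps of this class, the same change of medium shifts the barrier by -2.5 kcal/mol in the median, and by -3.6 kcal/mol to -1.5 kcal/mol in eight of ten; this step is one of the counted; it lies within that span. As for a further step of this class, the estimate of the barrier in the conductor-like model of toluene is the value in the gas phase less 2.5 kcal/mol; the margin that goes with the estimate is 1.1 kcal/mol (so far does the span reach from its median); such a margin leaves the continuum model's own error aside. For the step at hand, 38.4 kcal/mol less 2.5 kcal/mol gives 35.9 kcal/mol, the very value computed in the conductor-like model of toluene, to the tenth; with nothing taken off the gap would be 2.5 kcal/mol.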